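The bonds to be made in `C[C:10](=[O:4])[C:3](c1ccccn1)=[C:7]=[O:6].C[C:5]#[CH:2]>>C[c:10]1[o:4][c:5](C)[cH:2][c:7](=[O:6])[c:3]1-c1ccccn1` are two, O4-C5 and C7-C2, and none is broken outright. As drawn, from left to right, this step is a [4+2] cycloaddition of an alpha-oxoketene with an alkyne to a 4H-pyran-4-one. In the alpha-oxoketene `C[C:10](=[O:4])[C:3](c1ccccn1)=[C:7]=[O:6]`, C3 is joined by a single bond to the carbonyl carbon C10 and by a double bond to the ketene carbon C7. C3 also bears a pyridine ring, attached through the ring carbon next to the ring nitrogen. C10 carries a methyl group and a double bond to O4, and C7 is bonded to C3 and O6 by two double bonds. The atoms O4, C10, C3 and C7 thus form a chain of four with a double bond at each end. The alkyne `C[C:5]#[CH:2]` is propyne: C5 bears a methyl group, C2 bears a hydrogen, and a triple bond joins the two. The ends of the chain are the atoms that take up the alkyne, O4 at the methyl-bearing C5 and C7 at the hydrogen-bearing C2. Within the chain, C10-C3 rises to a double bond, while O4-C10 and C3-C7 each drop to a single bond. C5-C2 drops to a double bond. C7-O6 is drawn as a double bond on both sides of the arrow. New in `C[c:5]1[cH:2][c:7](=[O:6])[c:3](-c2ccccn2)[c:10](C)[o:4]1` is a six-membered ring of O4, C5, C2, C7, C3 and C10, with O4 as its ring oxygen and O6 as a carbonyl oxygen on C7. The pyridine ring and the two methyl groups stay on their carbons, C3, C10 and C5. Both barriers are electronic energies in the gas phase, counted from the separated molecules, on geometries from B3LYP-D3(BJ)/def2-SVP. -6.2 kcal/mol: by so much this step's barrier moves from B3LYP/def2-SVP, 23.5 kcal/mol, to B3LYP-D3(BJ)/def2-SVP, 17.3 kcal/mol. That move has a median of -6.0 kcal/mol in its class (127 steps computed alike) and runs from -6.9 kcal/mol to -5.2 kcal/mol in eight of ten: this step lies inside that span. The barrier at B3LYP/def2-SVP with the class's median added came within 0.9 kcal/mol of the barrier at B3LYP-D3(BJ)/def2-SVP in eight of ten or more of these steps: allow for as much on a next step of the class. For this step the sum is 17.5 kcal/mol and the barrier at B3LYP-D3(BJ)/def2-SVP 17.3 kcal/mol: 0.2 kcal/mol apart, within the allowance; with nothing added the two barriers lie 6.2 kcal/mol apart; this step is itself among the 127 steps counted.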